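`C/[N+:8]([CH2-:1])=[CH:7]/C#N.Br[C:6]#[CH:3]`

Which bonds have to be made in this step? You need two new ones, C7-C3 and C1-C6, and you can find their atoms in the drawing: `C/[N+:8]([CH2-:1])=[CH:7]/C#N.Br[C:6]#[CH:3]>>C[N:8]1[CH2:1][C:6](Br)=[CH:3][C@H:7]1C#N`. The step drawn here, read from left to right, is a 1,3-dipolar cycloaddition of an azomethine ylide to an alkyne.

What are you looking at on the left? The ylide is an open chain of C1, N8 and C7. N8 carries a methyl group and a positive charge and is drawn with a double bond to C7, while C1 is a methylene end with a negative charge. C7 carries a hydrogen and the cyano group. The alkyne has bromine on C6 and hydrogen on C3. And on the right? You find one molecule, a five-membered ring of N8, C1, C6, C3 and C7, drawn with no formal charges. C3-C6 is triple on the left and double in the ring. N8 has single bonds alone on the right. Does any bond go entirely? No, you will find none that breaks. C7 is a stereocentre on the right, drawn with one configuration.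

The two reaction energies told here are taken between the separate, relaxed molecules of the two sides, as the product side's energy less the reactant side's; a single level serves throughout, B3LYP-D3(BJ)/def2-SVP in the gas phase, for geometries and harmonic frequencies too; in this class two molecules become one; 298.15 K, every species an ideal gas at 1 atm. This step's reaction energy: -78.9 kcal/mol in electronic energy, -61.9 kcal/mol in free energy; the correction is +17.0 kcal/mol. +13.8 kcal/mol is the entropy term by itself: two freely moving molecules have become one, which trades translation and rotation for vibration; zero-point energy and thermal enthalpy make up the other +3.2 kcal/mol of the correction. Over 22,021 computed steps of every class in which two molecules become one (up to 28 non-hydrogen atoms), +18.1 kcal/mol is the median correction, and from +16.1 kcal/mol to +19.7 kcal/mol lie four in five; a step of an unknown class can go by this: add 18.1 kcal/mol to its electronic reaction energy, give or take 2.0 kcal/mol. That margin comes from the classes counted, most of them cycloadditions, and does not hold for every class: many steps that join two molecules add only about 15 kcal/mol. Among 482 counted steps of this class the median correction is +17.9 kcal/mol; +16.3 kcal/mol to +19.5 kcal/mol holds four in five; this step lies inside that range. To estimate the reaction energy in free energy of a further step of this class, add 17.9 kcal/mol to its electronic reaction energy and allow 1.6 kcal/mol, as far as that range reaches from the median; such a margin covers the correction alone and says nothing of how accurate either reaction energy is. The coarser rule, worked on this step, gives -60.8 kcal/mol where the calculation has -61.9 kcal/mol: 1.1 kcal/mol apart, inside the coarser rule's margin of 2.0 kcal/mol. With the class known, -78.9 kcal/mol plus 17.9 kcal/mol comes to -61.0 kcal/mol, which leaves 0.9 kcal/mol to the computed -61.9 kcal/mol, inside the class's margin of 1.6 kcal/mol; here the class's rule comes nearer.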